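Here is the step as drawn: `CS[C:4](=[S:7])[O:3][c:6]1ccc(C(F)F)cc1>>CS[C:4]([S:7][c:6]1ccc(C(F)F)cc1)=[O:3]`. On the left, C4 bears three groups: a methylthio group, S7 by a double bond and O3 by a single bond. O3 links C4 to C6, a carbon of a benzene ring, and the ring carbon opposite C6 carries the difluoromethyl group. On the right, the same ring hangs on S7, and O3 is the doubly bonded atom on C4.

Which bonds must change? At the ring carbon, C6-S7 forms and C6-O3 breaks. Around C4, O3-C4 rises to a double bond and C4-S7 drops to a single bond.

As drawn, from left to right, this step is a 1,3 shift of an aryl group from oxygen to sulfur in O-aryl thiono compounds.

How high is the saddle point between these two structures, in which kind of energy is that height given, and from which zero is it counted? The drawings leave all three questions open.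

The setting, unless another is named: electronic energy, ωB97M-V/def2-TZVP//B3LYP-D3(BJ)/def2-SVP, the gas phase, with a barrier measured from the reactant at its lowest located minimum. For this rearrangement, the calculation arrives at a barrier of 40.5 kcal/mol at ωB97M-V/def2-TZVP//B3LYP-D3(BJ)/def2-SVP in the gas phase, in electronic energy, above the reactant at its lowest located minimum.

What becomes of that number as the vibrations of the molecule enter? With the zero-point term, the step has a barrier of 38.9 kcal/mol at ωB97M-V/def2-TZVP//B3LYP-D3(BJ)/def2-SVP in the gas phase, in electronic energy with zero-point energy, above the reactant at its lowest located minimum. Enthalpy is the next kind, with a barrier of 38.8 kcal/mol at ωB97M-V/def2-TZVP//B3LYP-D3(BJ)/def2-SVP in the gas phase, in enthalpy, above the reactant at its lowest located minimum. Free energy comes next, and the step shows a barrier of 40.1 kcal/mol at ωB97M-V/def2-TZVP//B3LYP-D3(BJ)/def2-SVP in the gas phase, in free energy (harmonic, 1 atm), above the reactant at its lowest located minimum. The low modes receive their own treatment in a barrier of 39.3 kcal/mol at ωB97M-V/def2-TZVP//B3LYP-D3(BJ)/def2-SVP in the gas phase, in free energy (low modes after Grimme, 1 atm), above the reactant at its lowest located minimum.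

What reference does a free energy carry? A standard state names the reference concentration of a dissolved species, and its free energy is referred to that concentration. On this footing the harmonic treatment yields a barrier of 40.1 kcal/mol at ωB97M-V/def2-TZVP//B3LYP-D3(BJ)/def2-SVP in the gas phase, in free energy (harmonic, 1 M), above the reactant at its lowest located minimum. The treatment of the low modes yields a barrier of 39.3 kcal/mol at ωB97M-V/def2-TZVP//B3LYP-D3(BJ)/def2-SVP in the gas phase, in free energy (low modes after Grimme, 1 M), above the reactant at its lowest located minimum.

From where does the count start? The reactant is a single molecule, and one structure stands at the start of the path. Starting from that end of the path, the step has a barrier of 40.5 kcal/mol at ωB97M-V/def2-TZVP//B3LYP-D3(BJ)/def2-SVP in the gas phase, in electronic energy, above the minimum at the reactant end of the path.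

Where does the step lead? The path ends with a reaction energy of -14.6 kcal/mol at ωB97M-V/def2-TZVP//B3LYP-D3(BJ)/def2-SVP in the gas phase, in electronic energy, between the minima at the two ends of the path. The geometry method yields a reaction energy of -13.8 kcal/mol at B3LYP-D3(BJ)/def2-SVP in the gas phase, in electronic energy, between the minima at the two ends of the path.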